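What would somebody think on seeing only the structures? The forecaster pictured a single molecule, `CC(=O)NCC(C)C`, falling apart into three through a ring of six reacting atoms. It reasoned that the hydrogen would have to leave an unactivated methyl carbon, where it expected the bond to hydrogen to be strong.

Which other bonds did the forecaster weigh? The forecaster argued that the amide bond should resist cleavage because the nitrogen lone pair would be shared with the carbonyl group. It thought the carbon-carbon bond to be an ordinary strong single bond. The forecaster reasoned that three strong single bonds would be given up for one new one and two new double bonds, so that the products should lie high above the reactant.

What did that mean for the look of the saddle point? The forecaster concluded that the transition state should be late. It expected the migrating hydrogen to be mostly attached to the carbonyl carbon, at a distance somewhat above that of a normal bond to hydrogen. It expected the amide bond to be stretched beyond its resting length without being fully parted. For the barrier it guessed a high value.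

What do the drawn structures themselves say? The labelled reaction is `C[C:3](=O)[NH:4][CH2:7][CH:8](C)[CH3:1]>>C[CH:8]=[CH2:1].[NH:4]=[CH2:7].C[CH:3]=O`. C3-H1 forms. C1-H1 breaks, C8-C7 breaks and N4-C3 breaks. C8-C1 rises to a double bond in `[CH2:1]=[CH:8]C`, and C7-N4 rises to a double bond in `C=N`. C3 keeps its oxygen and its methyl group and is found with the former H1 in `CC=O`.

What are the distances in the ring? The calculation gives 1.21 Å for C3-H1 and 1.65 Å for C1-H1 and 2.38 Å for C8-C7 and 1.62 Å for N4-C3 at the transition state.

How far has each bond changed there? A word on the measure: bond orders are Wiberg bond orders in the IAO basis and charges are IAO charges, at B3LYP-D3(BJ)/def2-SVP on the data set's geometries. On the hydrogen's two bonds: C3-H1 stands at 72% of its change in bond order at the transition state, and C1-H1 stands at 75% of its change in bond order. On the two bonds between heavy atoms: C8-C7 stands at 73% of its change in bond order, and N4-C3 stands at 41% of its change in bond order. The comparison among the first three is that C3-H1, C1-H1 and C8-C7 are about equally far along at the transition state. On the amide bond: at the transition state, N4-C3 is less advanced than C8-C7. The two bonds that gain double-bond character show a C8-C1 bond order of 1.58 at the transition state and a C7-N4 bond order of 1.59. For the whole ring, on average the four forming and breaking bonds stand at 65% of their change in bond order, and the calculation gives a synchronicity of 0.88 at the transition state.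

How high does the saddle point stand? On the convention: what follows is electronic energy at B3LYP-D3/TZVP in the gas phase wherever nothing else is named, with each barrier counted from the reactant as the data set optimised it on its own. The RGD1 data set reports no path followed from this saddle point at a DFT level; it assigned the saddle point to this reaction with a trained classifier; the energies, at B3LYP-D3/TZVP, are the set's own, and the bond orders and charges are ours, at B3LYP-D3(BJ)/def2-SVP on the set's geometries. The calculation gives a barrier in electronic energy at B3LYP-D3/TZVP in the gas phase (above the reactant as the data set optimised it on its own) that comes to 92.1 kcal/mol. For the two sides it gives a reaction energy of 64.1 kcal/mol in electronic energy at B3LYP-D3/TZVP in the gas phase (between the molecules of the two sides, each as the data set optimised it on its own). The way back has a 28.0 kcal/mol reverse barrier in electronic energy at B3LYP-D3/TZVP in the gas phase (above the separate products, each as the data set optimised it on its own).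

What became of the forecast, item by item? On the position of the saddle point: the blind forecast that the transition state would be late holds: the saddle point is late. On the new bond to hydrogen: the blind forecast of 1.40 Å for C3-H1 at the transition state is 0.19 Å longer than the calculated value. On the amide bond: the forecast of 2.00 Å for N4-C3 is 0.38 Å longer than the calculated value. On the barrier: the blind forecast of 78.0 kcal/mol for the barrier in electronic energy at B3LYP-D3/TZVP in the gas phase (above the reactant as the data set optimised it on its own) lies 14.1 kcal/mol under the calculated value.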